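On seeing `CCC(N)(N)C(O)O`, the forecaster thought of a four-centre loss of dihydrogen from a carbon that carries two hydroxyl groups. Before retelling the rest, here is what the drawing itself says, for my own reference. The labelled reaction is `CCC(N)(N)[CH:1](O)[OH:5]>>CCC(N)(N)[C:1](O)=[O:5].[H][H]`. C1 bears H1, the hydroxyl oxygen O5 with its hydrogen H5, a second hydroxyl group, and the carbon with the two amino groups and the ethyl group. Between reactant and products, C1-H1 breaks, O5-H5 breaks and H5-H1 forms. C1-O5 rises to a double bond. The reacting atoms C1, H1, H5 and O5 make a ring of four atoms at the saddle point. The products are `CCC(N)(N)C(=O)O` and `[H][H]`.

Now the forecast. The forecaster reasoned that H1 would be hydride-like and H5 proton-like, a pairing that should help the two hydrogens join. It reasoned that the four-membered arrangement would force poor overlap among the three bonds to hydrogen, so the barrier should be large. The forecaster argued that the second hydroxyl group on C1 would donate into the growing carbonyl, which should pull the barrier below that of a simple alcohol losing dihydrogen. In the forecaster's view the neighbouring diamino carbon would matter only secondarily, and the ethyl group was expected to be a spectator. On geometry, the forecaster pictured H5-H1 as close to its final length at the saddle point. O5-H5 was expected to be substantially stretched there. The forecaster concluded that the saddle point would look like the products, so it guessed a late transition state.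

Next, the saddle point as calculated, geometry before energies. The calculation gives 1.02 Å for H5-H1 and 1.48 Å for C1-H1 and 1.34 Å for O5-H5 at the transition state. A note on terms before the electronic numbers: by bond order is meant the Wiberg bond order in the IAO basis, by charge the IAO charge, at B3LYP-D3(BJ)/def2-SVP on the data set's geometries. For the two bonds that break, the calculation gives a C1-H1 bond order of 0.38 at the transition state and an O5-H5 bond order of 0.25. The new bond between the hydrogens shows an H5-H1 bond order of 0.29, and the carbon-oxygen bond shows a C1-O5 bond order of 1.18. On how far each bond has changed: H5-H1 has made 29% of its change in bond order, C1-H1 has made 58% of its change in bond order, and O5-H5 has made 68% of its change in bond order. For the whole set, the three forming and breaking bonds have made 52% of their change in bond order on average. The charges on the two hydrogens are worth writing down too: the calculation finds H1 with a charge of -0.09 e and H5 with a charge of 0.32 e. The heavy atoms of the ring come out as C1 with a charge of 0.46 e and O5 with a charge of -0.64 e.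

Now the energies, with the convention stated once: barriers are counted from the reactant as the data set optimised it on its own; unless something else is named they are given in electronic energy, in the gas phase, at B3LYP-D3/TZVP. Bond orders and charges are ours, at B3LYP-D3(BJ)/def2-SVP on the geometries of the RGD1 data set; the energies are that set's own, at B3LYP-D3/TZVP; the set assigned the saddle point to this reaction with a trained classifier, and it reports no path followed from it at a DFT level. For the forward direction the calculation gives a barrier in electronic energy at B3LYP-D3/TZVP in the gas phase (above the reactant as the data set optimised it on its own) that comes to 79.2 kcal/mol. Between the two sides it gives a 6.6 kcal/mol reaction energy in electronic energy at B3LYP-D3/TZVP in the gas phase (between the molecules of the two sides, each as the data set optimised it on its own). For the way back, dihydrogen adding to the acid, it gives a 72.6 kcal/mol reverse barrier in electronic energy at B3LYP-D3/TZVP in the gas phase (above the separate products, each as the data set optimised it on its own).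

Finally the verdicts, item by item. On the barrier: the blind forecast of 72.0 kcal/mol for the barrier in electronic energy at B3LYP-D3/TZVP in the gas phase (above the reactant as the data set optimised it on its own) lies 7.2 kcal/mol under the calculated value. On the hydrogen-hydrogen distance: the blind forecast of 1.00 Å for H5-H1 at the transition state is 0.02 Å shorter than the calculated value and counts as a hit. On the oxygen-hydrogen distance: the forecast of 1.35 Å for O5-H5 is 0.01 Å longer than the calculated value and counts as a hit. On the position of the saddle point: the blind forecast that the transition state would be late does not hold: the transition state is central.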